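`CS(=O)(=O)[N:9]=[N+:1]=[N-:8].C[C:2]#[C:7]CO`

I start with what has to be made: N9-C2 and N8-C7, in `CS(=O)(=O)[N:9]=[N+:1]=[N-:8].C[C:2]#[C:7]CO>>CS(=O)(=O)[n:9]1[n:1][n:8][c:7](CO)[c:2]1C`. The step drawn here, read from left to right, is a 1,3-dipolar cycloaddition of an azide to an alkyne.

I take the azide. N9 carries the sulfonyl group, which has a methyl group on its sulfur. N1 sits in the middle of the chain and bears the formal plus charge. N8 is the terminal atom and bears the formal minus charge. N9-N1 and N1-N8 are both drawn as double bonds.

Now the alkyne. C2 carries a methyl group. C7 carries the hydroxymethyl group, and its oxygen takes part in no drawn change. C2-C7 is drawn as a triple bond.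

I match the ends. N9 goes to C2 and N8 goes to C7, so a ring of five atoms closes, made of N9, N1, N8, C7 and C2. The sulfonyl group stays on N9. The methyl group stays on C2. The hydroxymethyl group stays on C7. Nothing is drawn as breaking. N9-N1, N1-N8 and C2-C7 all stand in the new ring.

That settles the drawing. What I want now is the height of the climb and the place of its top, and for those I fix my terms. The level is B3LYP-D3(BJ)/def2-SVP in the gas phase, the energies are given in electronic energy and a barrier is counted from the complex of the two partners, unless something else is named. The bond orders are of Wiberg's kind, in the IAO basis and the charges are IAO charges.

I look at the pair N9 and C2, and the pair N8 and C7. The point at 3% of the stretch of the path in which the bonds change has an electronic energy at B3LYP-D3(BJ)/def2-SVP in the gas phase of 17.1 kcal/mol above the complex of the two partners, with 2.52 Å for N9-C2 (bond order 0.07), 2.47 Å for N8-C7 (0.08).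

Where does the transition state lie? The transition state lies at 27% of the stretch of the path in which the bonds change.

How high does it stand? The calculation finds a barrier that comes to 22.3 kcal/mol above the complex of the two partners, in electronic energy at B3LYP-D3(BJ)/def2-SVP in the gas phase. Right beside it stands a barrier that comes to 24.5 kcal/mol above the complex of the two partners, in electronic energy at ωB97M-V/def2-TZVP//B3LYP-D3(BJ)/def2-SVP in the gas phase.

How far have the two forming bonds come at that saddle point? The two forming bonds have made 21% of their change in bond order at the transition state, on average: by that measure (under 40% early, over 60% late) it is early; where it lies on the way, in per cent of the stretch, is another measure.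

I commit to one plain statement on the profile. The path runs in one stage.

I return to N9-C2 and N8-C7. The point at 100% of the stretch of the path in which the bonds change has an electronic energy at B3LYP-D3(BJ)/def2-SVP in the gas phase of 39.7 kcal/mol below the complex of the two partners, with 1.46 Å for N9-C2 (bond order 1.13), 1.38 Å for N8-C7 (1.25). From the point at 100% of that stretch the energy has 18.0 kcal/mol yet to fall to the minimum at the product end of the path. I write down a reaction energy of -57.7 kcal/mol between the minima at the two ends of the path, in electronic energy at B3LYP-D3(BJ)/def2-SVP in the gas phase.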